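At the sight of `COC(=O)[N-:6][N+:5](C)=[CH2:7].FC(F)C[C:1]#[CH:4]>>COC(=O)[N:6]1[N:5](C)[CH2:7][C:1](CC(F)F)=[CH:4]1`, the forecaster thought that the ester group on N6 would spread the negative charge of that nitrogen and temper its nucleophilicity. As drawn, from left to right, this step is a 1,3-dipolar cycloaddition of an azomethine imine to an alkyne. Partner A is `[CH2:7]=[N+:5](C)[N-:6]C(=O)OC`, which bears N5, N6 and C7, and partner B is `[CH:4]#[C:1]CC(F)F`, which bears C1 and C4. In partner A, N5 carries the methyl group and the methylene end C7, and N6 carries the ester group. In partner B, C1 carries the difluoroethyl chain and C4 is the terminal carbon. The bonds that form are C7-C1 and N6-C4, while C7-N5 drops to a single bond and C1-C4 drops to a double bond. The product contains a five-membered ring with two adjacent nitrogens.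

The forecaster reasoned that partner A would act as the electron-rich component and the alkyne as the acceptor. It expected the occupied orbital of the dipole to be largest on N6. It expected the empty orbital of the alkyne to be largest on C4. It thought that the chain on C1 would leave C4 the easier carbon to reach. The forecaster inferred that N6-C4 would be the shorter of the two forming contacts at the transition state. It guessed a figure for each contact on these grounds of orbitals and access.

The forecaster judged that the ester group would make partner A a stabilised dipole. It expected the fluorines of the chain to pull on the triple bond only mildly, so that partner B would remain weakly activated. It guessed a figure for the barrier from the separated molecules on these two points. It expected both forming bonds to be still long against their final single-bond lengths at the transition state. It expected the alkyne to have left linearity only in part. The forecaster concluded that the transition state would sit midway along the path.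

Now the calculation. Here the level is PBE0-D3(BJ)/def2-TZVP//B3LYP-D3(BJ)/def2-SVP in the gas phase, energies are told in electronic energy and a barrier is measured from the separated molecules, save where something else is named. The path has a single stage. The calculation gives a 4.3 kcal/mol barrier in electronic energy above the separated molecules at PBE0-D3(BJ)/def2-TZVP//B3LYP-D3(BJ)/def2-SVP in the gas phase. The blind forecast of 19.0 kcal/mol for the barrier in electronic energy above the separated molecules at PBE0-D3(BJ)/def2-TZVP//B3LYP-D3(BJ)/def2-SVP in the gas phase proved 14.7 kcal/mol too high. The whole step, from start to finish, comes with a reaction energy of -70.9 kcal/mol in electronic energy between the separate, relaxed molecules of the two sides at PBE0-D3(BJ)/def2-TZVP//B3LYP-D3(BJ)/def2-SVP in the gas phase.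

On the deformation of the two molecules, the electronic distortion energy of partner A at B3LYP-D3(BJ)/def2-SVP in the gas phase, 8.6 kcal/mol, and that of partner B, 8.4 kcal/mol, are about the same. Next comes an electronic interaction energy of -16.6 kcal/mol between the two distorted partners at the transition state at B3LYP-D3(BJ)/def2-SVP in the gas phase. For the frontier orbitals, the computed values place the HOMO of partner A at -6.0 eV at B3LYP-D3(BJ)/def2-SVP and the LUMO of partner A at -1.6 eV at B3LYP-D3(BJ)/def2-SVP. On the alkyne side stand the HOMO of partner B at -7.8 eV at B3LYP-D3(BJ)/def2-SVP and the LUMO of partner B at 0.7 eV at B3LYP-D3(BJ)/def2-SVP. The gap from the HOMO of partner B to the LUMO of partner A at B3LYP-D3(BJ)/def2-SVP, 6.2 eV, is smaller than the gap from the HOMO of partner A to the LUMO of partner B at B3LYP-D3(BJ)/def2-SVP, 6.7 eV.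

The geometry of the saddle point comes next, with C7-C1 at 2.31 Å at the transition state. The forecast of 2.30 Å for C7-C1 proved 0.01 Å too short, which counts as a hit. The optimised structure also has N6-C4 at 2.21 Å. The forecast of 2.15 Å for N6-C4 proved 0.06 Å too short, which counts as a hit. The path ends with C7-C1 at 1.52 Å at the product end of the path and N6-C4 at 1.40 Å.

By bond order is meant the Wiberg bond order in the IAO basis, by charge the IAO charge, at B3LYP-D3(BJ)/def2-SVP. Partner A has given up 0.05 e of charge at the transition state, and partner B has taken up 0.05 e of charge at the transition state. The new bonds show C7-C1 with a bond order of 0.27 at the transition state and N6-C4 with a bond order of 0.27. In the drawn multiple bonds stand C7-N5 with a bond order of 1.45 and C1-C4 with a bond order of 2.55. C7-C1 has covered 27% of the way to its product bond order, and N6-C4 has covered 24% of the way to its product bond order. On average the two forming bonds stand at 26% of their change in bond order. The same structure has a synchronicity of 0.94 at the transition state. On the place of the saddle point along the path, the blind forecast that the transition state would be central does not hold: this is an early transition state. This step's reaction energy is better taken from ωB97M-V/def2-TZVP, which on the same geometries gives -67.7 kcal/mol.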